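`CC(C)C[CH2:2][CH2:3][N+:9](C)(C)[O-:7]>>CC(C)C[CH:2]=[CH2:3].C[N:9](C)[OH:7]`

`CN(C)C(=O)[CH2:2][CH2:3][N+:9](C)(C)[O-:7]>>CN(C)C(=O)[CH:2]=[CH2:3].C[N:9](C)[OH:7]`

Read from left to right, both reactions drawn here are of one class: each is a Cope elimination.

The single change between the two structures: the group on C2, which is an isobutyl group in the isobutyl member and a dimethylcarbamoyl group in the dimethylcarbamoyl member. The isobutyl group is joined to C2 through its methylene carbon, the dimethylcarbamoyl group through its carbonyl carbon. Rest of the drawing, same in both. Each reactant is a tertiary amine oxide: N9 carries two methyl groups, the oxygen O7 and the chain through C3, with a formal positive charge on N9 and a formal negative charge on O7. C3 is a methylene carbon bonded to N9 and C2, and C2 carries H2 as well as the varied group.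

Same bond changes for both reactions: H2-O7 forms, H2-C2 breaks, C3-N9 breaks, and C2-C3 rises to a double bond. Worth remembering where the varied group sits: directly on C2, a reacting atom, which gives up H2 and becomes one end of the new double bond. Products in each case: dimethylhydroxylamine, with the former H2 on O7, and a terminal alkene with C3 as its methylene end and the varied group on C2.

A barrier means, for both members, the height above the reactant at its lowest located minimum; two barriers that lie 1.0 kcal/mol or less apart count as too close to call; the level B3LYP-D3(BJ)/def2-SVP and the gas phase apply to every barrier here; no structure is optimised anew for the other kind of energy: geometries and harmonic frequencies are those of B3LYP-D3(BJ)/def2-SVP; a free energy here means 298.15 K and an ideal gas at 1 atm for every molecule.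

The barriers in electronic energy are 18.9 kcal/mol for the isobutyl member and 11.7 kcal/mol for the dimethylcarbamoyl member: the dimethylcarbamoyl member has the lower barrier, by 7.2 kcal/mol.

In free energy one finds a barrier of 14.9 kcal/mol for the isobutyl member and of 9.0 kcal/mol for the dimethylcarbamoyl member: the dimethylcarbamoyl member has the lower barrier, by 5.9 kcal/mol.

From electronic energy to free energy the isobutyl member's barrier moves by -4.0 kcal/mol and the dimethylcarbamoyl member's by -2.7 kcal/mol; with its sign, as the dimethylcarbamoyl member's barrier less the isobutyl member's, the gap reads -7.2 kcal/mol and then -5.9 kcal/mol: a move of 1.3 kcal/mol.

Across 65 counted pairs of 82 reactions in this class, barriers move by 4.5 kcal/mol in the median, gaps by 0.9 kcal/mol, each taken without its sign; in eight of ten pairs the gap moves by 1.5 kcal/mol at most; 57 of the pairs have a gap that is called in electronic energy: in free energy the order is kept in 46 of these, turned round in none and too close to call in 11; this pair is one of those counted.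

As for a further pair of this class, carry the gap over from electronic energy to free energy unchanged and allow 1.5 kcal/mol, which covers eight cases of ten; a single barrier is another matter: its median move, 4.5 kcal/mol, is at least twice the gap's, 0.9 kcal/mol; how true the harmonic treatment is lies outside these numbers.

This pair's gap moves by 1.3 kcal/mol, within the allowance of 1.5 kcal/mol; and the order stands: the lower barrier is the dimethylcarbamoyl member's in electronic energy and in free energy.

How often such an estimate holds was counted on some computed cases of the class; for further cases it may hold less often.

B3LYP-D3(BJ)/def2-SVP puts the electronic barriers too low: on the same geometries ωB97M-V/def2-TZVP gives 28.8 kcal/mol for the isobutyl member and 16.5 kcal/mol for the dimethylcarbamoyl member.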